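Let us start with what the forecaster has on the board: the structures, the bonds that change, the level, the medium and the question asked. What it lacks is any number from the calculation.

Here is the step as drawn: `c1ccc(COC(=O)N[C@@H]([C@@H]2CC(=NO2)Br)[C:6]([O-:9])=O)cc1.c1cc(ccc1[CH2:2][Br:4])F>>c1cccc(c1)COC(N[C@H]([C:6](=O)[O:9][CH2:2]c1ccc(F)cc1)[C@H]1ON=C(Br)C1)=O.[Br-:4]`.

In kind, the step is a substitution of halide by a carboxylate.

Let us read the drawing. The substrate carries its negative charge on the carboxylate, where C6 bears O9. The same molecule holds a carbamate group and a five-membered ring with one nitrogen, one oxygen and a bromine on the ring. The fluorobenzyl bromide has a para fluorine on its benzene ring, and its methylene carbon C2 bears Br4. In the product O9 is bonded to C2, and bromide stands apart as an ion. So O9-C2 forms and C2-Br4 breaks.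

The forecaster reasoned that O9 should attack C2 from the back while bromide leaves. It expected a primary benzylic carbon to be open to that attack. It reasoned that a naked carboxylate should be a strong nucleophile. It expected the anion to be drawn to the polar benzylic bromide, so the electronic energy of the saddle point should lie below that of the separated partners. The forecaster argued that the neighbouring carbamate hydrogen would temper the carboxylate somewhat. It reasoned that joining two molecules into one should cost translational and rotational entropy, and it concluded that this cost should leave a positive free energy barrier. It expected a loose transition state, with C2-Br4 stretched from its reactant length and O9-C2 formed in part.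

Now we need one convention for the energies: gas-phase free energy (1 atm, 298 K, Grimme's treatment of low modes) is meant, measured from the separate molecules, where nothing else is named.

Energies and coordinates rest on OrbMol v2 (a neural network potential).

How high is the step? The computation returns a barrier that comes to 19.9 kcal/mol. A single initial conformer lies behind the barrier.

The blind forecast of 8.0 kcal/mol for the barrier ended up 11.9 kcal/mol too low.

Next comes a 10.3 kcal/mol reaction energy between the separated, relaxed molecules of the two sides.

Let us turn to the geometry of the saddle point, where the computed structure has an angle O9-C2-Br4 of 168° at the saddle.

GFN2-xTB gave charges and Wiberg bond orders.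

The substrate has given up charge at the saddle point, and the fluorobenzyl bromide has taken up charge at the transition state.

Inside the carboxylate group we find a C6-O9 bond order of 1.36 at the transition state.

Now O9-C2, the forming bond. We write up an O9-C2 distance of 1.43 Å at the path's product end. Beside it the saddle point shows an O9-C2 bond order of 0.30 at the transition state and an O9-C2 distance of 2.01 Å at the saddle point.

The guess of 2.03 Å for O9-C2 ended up 0.02 Å too long.

The other bond on the board is C2-Br4. Here we note C2-Br4 measuring 1.98 Å at the path's start. The computed saddle point has a C2-Br4 bond order of 0.48 in the transition state and a C2-Br4 distance of 2.52 Å at the transition state.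

The forecast of 2.35 Å for C2-Br4 ended up 0.17 Å too short. The potential imitates ωB97M-V/def2-TZVPD. In a polar solvent, which stabilises the halide ion, such an alkylation as a rule runs downhill; the uphill reaction energy holds for the gas phase.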